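What has to be made and what has to be broken in `CC(=O)OC[C@@]1(C)CC/[C:8](=[O+:3]/[O-:4])[CH2:5]C1>>CC(=O)OC[C@@]1(C)CC[C:8]([O:3][OH:4])=[CH:5]C1`?

The bond H5-O4 has to be made and the bond H5-C5 has to be broken. As drawn, from left to right, this step is a 1,4-shift of a hydrogen from the syn alkyl group of a carbonyl oxide to its end oxygen.

Take the reactant, `CC(=O)OCC1(C)CC[C:8](=[O+:3][O-:4])[CH2:5]C1`. Its six-membered ring is built of carbon atoms alone, and C8 is one of them. Outside the ring, C8 carries O3 through a double bond, and O3 in turn carries O4 through a single bond. O3 bears the formal positive charge and O4 the formal negative charge. C5 is the ring neighbour of C8 that gives up the hydrogen: a methylene carbon holding H5 and one further hydrogen. The other ring neighbour of C8 is a methylene as well. The ring carbon opposite C8 bears a methyl group and an acetoxymethyl group.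

The product, `CC(=O)OC[C@]1(C)C[CH:5]=[C:8]([O:3][OH:4])CC1`, carries no formal charges. C5-C8 rises to a double bond inside the ring, and C8-O3 drops to a single bond. C8 now bears a hydroperoxy group, with O3 attached to the ring and the former H5 on O4, and C5 holds a single hydrogen.

One level serves throughout, B3LYP-D3(BJ)/def2-SVP, and the energies are electronic; each barrier stands above the reactant at its lowest located minimum; the geometries are those optimised in the gas phase, and a solvent model enters by single-point energies on them. In the gas phase this step's barrier is 17.9 kcal/mol; in a conductor-like polarizable continuum model of toluene it is 18.8 kcal/mol; that makes a shift of +0.9 kcal/mol. Taking the 62 counted steps of the class together, the shifts centre on a median of +1.0 kcal/mol, with eight of ten inside +0.5 kcal/mol to +1.6 kcal/mol; this step belongs to those counted and lies within that span. Turning to a further step of this class, to get the barrier in the conductor-like model of toluene, add 1.0 kcal/mol to the one in the gas phase, the margin being 0.6 kcal/mol, the farthest that the span runs from its median; that margin is on the change of medium alone; with 0.6 kcal/mol of margin on 1.0 kcal/mol, eight cases of ten share the sign of the shift, while its size runs from +0.5 kcal/mol to +1.6 kcal/mol. Carried out on this step, the rule gives 17.9 kcal/mol plus 1.0 kcal/mol, that is 18.9 kcal/mol, while the conductor-like model of toluene gives 18.8 kcal/mol, and that leaves 0.1 kcal/mol, inside the margin; with nothing added the gap would be 0.9 kcal/mol.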